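For the step `O=[N:7][N:1]1[CH2:5][C@H:8]1C1CC1>>O=[N+:7]=[N-:1].C1CC1[CH:8]=[CH2:5]`, which of the two ring bonds to N1, C5-N1 or C8-N1, gives way first?

The step drawn here, read from left to right, is a cheletropic loss of nitrous oxide from an N-nitrosoaziridine.

The answer starts from the drawn structures. The reactant holds a three-membered ring made of N1, C5 and C8. Outside the ring, N1 carries the nitroso group through N7. C5 is a methylene end, and C8 bears one hydrogen and the cyclopropyl group, so the two ring carbons differ. Two bonds break: C5-N1 and C8-N1. In the products, C5-C8 rises to a double bond and N1-N7 gains double-bond character. The cyclopropyl ring stays intact on C8.

What happens to the two ring bonds on the way to the saddle point? The reactant has C5-N1 measuring 1.44 Å at the reactant end of the path and C8-N1 measuring 1.45 Å. The optimised saddle point has C5-N1 at 1.56 Å and C8-N1 at 2.03 Å at the transition state.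

Lengths alone leave open how far each bond has come, and that calls for a definition: by bond order is meant the Wiberg bond order in the IAO basis, by charge the IAO charge, at B3LYP-D3(BJ)/def2-SVP. The transition state carries a bond order of 0.80 for C5-N1 at the transition state beside a bond order of 0.39 for C8-N1. In terms of progress, C5-N1 has covered 16% of the way to its product bond order, while C8-N1 has covered 58% of the way to its product bond order. As for the sequence of the two breaking bonds, along the path C5-N1 lags behind C8-N1.

What do the bonds that gain order look like at this point? The same structure has a bond order of 1.16 for C5-C8 at the transition state and a bond order of 1.47 for N1-N7.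

Does the ring nitrogen take up charge as its ring bonds weaken? The reactant has N1 with a charge of -0.13 e at the reactant end of the path, and the saddle point has N1 with a charge of -0.26 e at the transition state.

Where does this point lie between reactant and products? The path runs in one stage, and the saddle point is early.

How high is the climb, and where does the step end? Unless something else is named, an energy here is an electronic energy at ωB97M-V/def2-TZVP on geometries from B3LYP-D3(BJ)/def2-SVP in the gas phase, and a barrier is counted from the minimum at the reactant end of the path. The calculation gives a 23.2 kcal/mol barrier in electronic energy above the minimum at the reactant end of the path at ωB97M-V/def2-TZVP//B3LYP-D3(BJ)/def2-SVP in the gas phase. The step ends with a reaction energy of -25.9 kcal/mol in electronic energy between the minima at the two ends of the path at ωB97M-V/def2-TZVP//B3LYP-D3(BJ)/def2-SVP in the gas phase.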